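Which bonds have to be made and broken in `CN[C@@H:2](C)[C:9]#[N:7]>>CN[C@@H:2](C)[N+:7]#[C-:9]`, and how far does the barrier of this step depend on the way it is calculated? A class here gathers steps in which the same bonds change; in this step a carbon-nitrogen bond forms and a carbon-carbon bond breaks; its fellow members are steps that start from one molecule, from two public data sets, recomputed here. For the class it counts which bonds change and which of them share an atom, nothing else in the molecule; no member has more than 10 non-hydrogen atoms.

C2-N7 forms and C2-C9 breaks. These two bonds share C2, and their other ends, N7 and C9, are joined to each other by the triple bond of the cyano group. The reactant is an open-chain nitrile with one stereocentre, C2. This carbon bears four different substituents: a hydrogen, a methyl group, a methylamino group attached through its nitrogen, and the cyano group attached through C9. The methylamino nitrogen carries one hydrogen and one methyl group. In the cyano group, C9 has C2 and N7 as its neighbours, while N7 is terminal, with C9 as its one neighbour. Both atoms are drawn with no formal charge. The product is the isocyanide isomer, and its new bond is C2-N7. N7 has C2 and C9 as its neighbours and bears a formal positive charge. C9 is terminal, has N7 as its one neighbour and bears a formal negative charge.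

On geometries from B3LYP-D3(BJ)/def2-SVP throughout: electronic energies in the gas phase, with barriers from the minimum at the reactant end of the path. Between M06-2X/def2-TZVP and ωB97M-V/def2-TZVP this step's barrier moves by -1.6 kcal/mol: from 45.2 kcal/mol to 43.6 kcal/mol. In its class, 297 steps computed alike, the same change comes to -0.6 kcal/mol in the median and to between -1.4 kcal/mol and +2.3 kcal/mol in eight of ten: this step lies under the lower end of that span. Here the allowance outweighs the class's median move, -0.6 kcal/mol; the barrier at ωB97M-V/def2-TZVP of a next step computed alike is estimated by its barrier at M06-2X/def2-TZVP with the class's median added, give or take 2.9 kcal/mol: the sum lay that near in eight of ten or more of the steps counted. This step's own barriers, 45.2 kcal/mol at M06-2X/def2-TZVP and 43.6 kcal/mol at ωB97M-V/def2-TZVP, differ by 1.6 kcal/mol; the sum with the median, 44.6 kcal/mol, is 1.0 kcal/mol off, within the allowance; the allowance is the greater distance from the median to an end of the span, so a step past the end nearer the median may still lie within it. This step is one of the 297 steps counted.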